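Start with what stands on the reacting atoms of `N#CC[C:3](CC#N)=[S+:4][O-:2]`. C3 carries two cyanomethyl groups and is double-bonded to S4. S4 carries a formal positive charge, and O2, bonded to S4, carries a formal negative one. That gives a carbon-sulfur-oxygen unit with C3 and O2 at its ends. The partner `[CH:5]#[C:6]C(F)(F)F` has a triple bond between C5, which bears hydrogen, and C6, which bears the trifluoromethyl group. Each alkyne carbon can go to either end of the unit, and the first thing to settle is what each pairing makes.

In the path named substituted carbon at oxygen, C3-C5 and O2-C6 form, and the trifluoromethyl group ends up on the carbon bonded to O2, in `N#CC[C:3]1(CC#N)[CH:5]=[C:6](C(F)(F)F)[O:2][S:4]1`. In the path named substituted carbon at carbon, C3-C6 and O2-C5 form, and that group ends up on the carbon bonded to C3, in `N#CC[C:3]1(CC#N)[S:4][O:2][CH:5]=[C:6]1C(F)(F)F`. Both paths form two new bonds, and each product holds a ring of five atoms: C3, S4, O2 and the two former alkyne carbons. The drawings stop there. They show where the bonds go and nothing of how high the way is. What can be argued before any number comes in?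

The forecaster argued from the ends of each partner. It reasoned that O2 would be the electron-rich end of the dipole. It reasoned that the positive sulfur and the cyano groups would leave C3 as the electron-poor end. The forecaster thought that the trifluoromethyl group would make C5 the electrophilic alkyne carbon and C6 the relatively electron-rich one. Pairing those ends would join O2 to C5 and C3 to C6. The forecaster expected that the substituted carbon at carbon path would have the lower barrier. The forecaster judged that this matching would outweigh the cost of bringing the groups on C3 and C6 together. It guessed a size for the gap as well.

Now the energies: what follows is electronic energy at ωB97M-V/def2-TZVP on geometries from B3LYP-D3(BJ)/def2-SVP in the gas phase wherever nothing else is named, with each barrier counted from the separated molecules. The blind forecast that the substituted carbon at carbon path would have the lower barrier holds: the barrier in electronic energy above the separated molecules at ωB97M-V/def2-TZVP//B3LYP-D3(BJ)/def2-SVP in the gas phase on the substituted carbon at carbon path, 19.2 kcal/mol, is lower than that on the substituted carbon at oxygen path, 20.4 kcal/mol. How wide is the gap between the two? The barrier in electronic energy above the separated molecules at ωB97M-V/def2-TZVP//B3LYP-D3(BJ)/def2-SVP in the gas phase of the substituted carbon at oxygen path lies 1.2 kcal/mol above that of the substituted carbon at carbon path. The substituted carbon at carbon path is favoured over the substituted carbon at oxygen path, of the paths computed. As for the size of that gap, the blind forecast of 2.5 kcal/mol for the gap by which the substituted carbon at carbon path would lie below the other, both barriers taken in electronic energy above the separated molecules at ωB97M-V/def2-TZVP//B3LYP-D3(BJ)/def2-SVP in the gas phase, came out 1.3 kcal/mol too large, which counts as a hit.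

Two barriers alone leave open what the two transition states look like. At each of them the reacting atoms form a ring of five atoms. How far have the new bonds come? For that, a definition: by bond order is meant the Wiberg bond order in the IAO basis, by charge the IAO charge, at B3LYP-D3(BJ)/def2-SVP. Take the path named first. C3-C5 has made 33% of its change in bond order at the transition state of the substituted carbon at oxygen path, and O2-C6 has made 26% of its change in bond order. And on the other path? C3-C6 has made 28% of its change in bond order at the transition state of the substituted carbon at carbon path, and O2-C5 has made 29% of its change in bond order. Is one of those two bonds out in front there? At the transition state of the substituted carbon at carbon path, O2-C5 and C3-C6 are about equally far along. Where do the transition states stand between the two sides of the reaction? The transition state is early in both paths.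

What of the charges? Begin at the ends of the carbon-sulfur-oxygen unit. The two paths are about the same in the charge on C3 and the charge on O2, all at the transition state. The alkyne carbons come next. Ask of each path what the carbon bonding to C3 carries and what the carbon bonding to O2 carries. On the path that forms C3-C6, the calculation finds C6 with a charge of -0.17 e at the transition state of the substituted carbon at carbon path and C5 with a charge of -0.06 e. The path that forms C3-C5 has C5 with a charge of -0.20 e at the transition state of the substituted carbon at oxygen path and C6 with a charge of -0.02 e.

What of the two products, set against the separated molecules? The reaction energy in electronic energy between the separate, relaxed molecules of the two sides at ωB97M-V/def2-TZVP//B3LYP-D3(BJ)/def2-SVP in the gas phase on the substituted carbon at oxygen path, -57.0 kcal/mol, is higher than that on the substituted carbon at carbon path, -59.6 kcal/mol. And the barriers at the level of the geometries? The barrier in electronic energy above the separated molecules at B3LYP-D3(BJ)/def2-SVP in the gas phase on the substituted carbon at oxygen path, 10.7 kcal/mol, is higher than that on the substituted carbon at carbon path, 7.9 kcal/mol.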